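Let us put the step on the board: `CC(C)[C@@H](N1Cc2ccccc2C1=O)[C@@](OCC(F)(F)F)([O-:5])[NH+:6]1CCCC1.c1cc[nH:2][c:10](=[O:4])c1>>CC(C)[C@@H](N1Cc2ccccc2C1=O)[C@@](OCC(F)(F)F)([OH:5])[N:6]1CCCC1.c1cc[n:2][c:10]([OH:4])c1`. We begin with what the drawing gives us. In the substrate one carbon carries three reacting or nearby groups: O5 with a formal negative charge, the trifluoroethoxy group, and N6 of the pyrrolidine ring, which has a formal positive charge and bears H6. The neighbouring carbon carries an isopropyl group and the nitrogen of a lactam. In the pyridone, N2 bears H2, and its ring neighbour C10 carries O4 as a carbonyl oxygen.

As drawn, the step is a proton relay through 2-pyridone that turns a zwitterionic tetrahedral adduct into the neutral one.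

Two bonds have to form, O5-H2 and H6-O4, and two have to break, N6-H6 and N2-H2. In the drawn product O4-C10 becomes single.

What do these bonds look like in the three pictures we have? In the reactant the computed structure shows an N6-H6 distance of 1.04 Å at the start of the path and N2-H2 at 1.05 Å at the reactant end of the path. Now the saddle point: which neighbour is each hydrogen nearer to there? The transition state shows O5-H2 measuring 1.14 Å and H6-O4 at 1.41 Å and N6-H6 at 1.13 Å and N2-H2 at 1.37 Å in the transition structure. In the product we find O5-H2 measuring 1.00 Å at the end of the path and H6-O4 at 1.01 Å at the product end of the path.

Distances alone leave us asking how much bond each hydrogen shares with each neighbour. Here, the Wiberg bond orders stem from GFN2-xTB. Around H2 the saddle point has a bond order of 0.53 for O5-H2 at the transition state and a bond order of 0.34 for N2-H2. Around H6 we read a bond order of 0.64 for N6-H6 and a bond order of 0.25 for H6-O4. In the pyridone ring the carbon-oxygen bond shows a bond order of 1.37 for O4-C10.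

So how high is the barrier, and where does the step finish?

Behind the geometries and energies stands a neural network potential, OrbMol v2.

The zero is the minimum at the start of the path, with gas-phase free energy (298 K and 1 atm, low modes after Grimme), unless noted; at the start of the path the molecules form a single complex.

The climb comes out as a 1.9 kcal/mol barrier. The step closes with a -0.1 kcal/mol reaction energy between the minima at either end, where the products remain together as one complex. A single starting conformer underlies the barrier. The potential imitates ωB97M-V with def2-TZVPD. A shift fitted to DFT on like steps lowered the energy of the saddle point by three tenths of a kcal/mol.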